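`CC[CH:6]=[N+:1]=[N-:8].CS[C:4]#[C:9]C`

An ethyl group sits on C6 in one member, and a phenyl group sits there in the other. Everything else is shared. The ethyl member is drawn as `CC[CH:6]=[N+:1]=[N-:8].CS[C:4]#[C:9]C>>CC[C@H:6]1[N:1]=[N:8][C:9](C)=[C:4]1SC`. The phenyl member starts from `[N-]=[N+]=Cc1ccccc1` and meets the same alkyne, `C[C:9]#[C:4]SC`, which carries a thiomethyl group on C4 and a methyl group on C9.

Which bonds change? C6-C4 forms and N8-C9 forms, closing a ring of five atoms: C6, N1, N8, C9 and C4. In the drawn product, C6-N1 drops to a single bond and the triple bond C4-C9 becomes a double bond. The varied group stands on C6, an atom that gains a bond.

Which member should have the lower barrier? The forecaster reasoned that what happens at C6 would govern the barrier. It reasoned that an ethyl group would leave C6 unconjugated and available. It argued that a phenyl group would conjugate with the diazo unit and lower the energy of the reactant. The forecaster expected the ring to twist out of conjugation on the way to the new bond at C6, and it judged that the ethyl member would be spared this. The forecaster concluded that the ethyl member would have the lower barrier, and it guessed a size for the gap.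

Unless something else is named, an energy here is an electronic energy at ωB97M-V/def2-TZVP on geometries from B3LYP-D3(BJ)/def2-SVP in the gas phase and a barrier is counted from the separated molecules. The blind forecast that the ethyl member would have the lower barrier holds: the barrier in electronic energy above the separated molecules at ωB97M-V/def2-TZVP//B3LYP-D3(BJ)/def2-SVP in the gas phase for the ethyl member, 13.2 kcal/mol, is lower than that for the phenyl member, 15.7 kcal/mol. On the size of the gap, the blind forecast of 2.0 kcal/mol for the gap by which the ethyl member would lie below the other, both barriers taken in electronic energy above the separated molecules at ωB97M-V/def2-TZVP//B3LYP-D3(BJ)/def2-SVP in the gas phase, came out 0.5 kcal/mol too small, which counts as a hit. Set directly side by side, the barrier in electronic energy above the separated molecules at ωB97M-V/def2-TZVP//B3LYP-D3(BJ)/def2-SVP in the gas phase of the ethyl member lies 2.5 kcal/mol below that of the phenyl member.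

What do the two transition states look like? Bond orders are Wiberg bond orders in the IAO basis, at B3LYP-D3(BJ)/def2-SVP. The changed group stands on C6. The bond to ask about next is C6-C4. The ethyl member shows lengths of 2.30 Å for C6-C4 and 2.31 Å for N8-C9 at the transition state of the ethyl member. The phenyl member shows lengths of 2.30 Å for C6-C4 and 2.24 Å for N8-C9 at the transition state of the phenyl member. The two members are about the same in the C6-C4 distance and the mean share of their change in bond order that the two forming bonds have made, all at the transition state.

The other new bond closes the ring at the terminal nitrogen, two bonds away from C6 along the diazo unit. At that end of the ring, N8-C9 at the transition state of the ethyl member, 2.31 Å, is longer than that bond at the transition state of the phenyl member, 2.24 Å.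

How evenly do the two new bonds grow? The ethyl member comes to a synchronicity of 0.89 at the transition state of the ethyl member, and the phenyl member comes to a synchronicity of 0.94 at the transition state of the phenyl member.

Where on the path do these saddle points stand? The transition state is early in both members.

Where does the step end? The reaction energy in electronic energy between the separate, relaxed molecules of the two sides at ωB97M-V/def2-TZVP//B3LYP-D3(BJ)/def2-SVP in the gas phase for the phenyl member, -54.6 kcal/mol, is higher than that for the ethyl member, -60.4 kcal/mol.

And the N8-C9 distance at the transition state, how does it go with the barrier?

In this pair the lower barrier in electronic energy above the separated molecules at ωB97M-V/def2-TZVP//B3LYP-D3(BJ)/def2-SVP in the gas phase goes with the longer N8-C9 distance at the transition state.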